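Here is today's step, `CC/[CH:9]=[CH:4]/[CH:8]=[O:2].CO/[CH:6]=[CH:3]\C>>CC[C@@H:9]1[CH:4]=[CH:8][O:2][C@@H:6](OC)[C@H:3]1C`, and I want you to begin with the bonds: C9-C3 and O2-C6 are the two that have to be made. What happens to the old bonds? None is lost outright, but C9-C4 drops to a single bond, C8-O2 drops to a single bond and C3-C6 drops to a single bond, while C4-C8 rises to a double bond. What do you get? C9 is joined to C3 and O2 to C6, so a six-membered ring closes, holding C9, C4, C8, O2, C6 and C3. The ethyl group stays on C9, the methoxy group on C6 and the methyl group on C3. As drawn, from left to right, this step is a hetero-Diels-Alder reaction of a heterodiene with an alkene.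

Now to the calculation. At the saddle point the reacting atoms form a ring of six atoms, and the transition state is exo. That saddle point and the minima on both sides were optimised at B3LYP-D3(BJ)/def2-SVP; every other level you meet today is a single point on those geometries. Two questions are open. How high is the barrier at each level? And how far does each of the other levels stand from the geometry's own level?

You need the convention for the energies: unless the sentence names something else, read every energy as electronic energy at B3LYP-D3(BJ)/def2-SVP in the gas phase and every barrier as measured from the separated molecules.

What does the geometry's own level give? The calculation finds a 14.5 kcal/mol barrier at B3LYP-D3(BJ)/def2-SVP in the gas phase, in electronic energy, above the separated molecules. Swap only the basis set on those same geometries, and you get a 14.4 kcal/mol barrier at B3LYP-D3(BJ)/6-31G(d)//B3LYP-D3(BJ)/def2-SVP in the gas phase, in electronic energy, above the separated molecules. Keep that basis set and change the functional, and you have a 17.4 kcal/mol barrier at M06-2X/6-31G(d)//B3LYP-D3(BJ)/def2-SVP in the gas phase, in electronic energy, above the separated molecules. Stay with that functional and swap the basis set once more: here you get a 19.1 kcal/mol barrier at M06-2X/6-311+G(d,p)//B3LYP-D3(BJ)/def2-SVP in the gas phase, in electronic energy, above the separated molecules.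

And the product side? What does each level say of the reaction as a whole? The geometry's own level gives a reaction energy of -32.6 kcal/mol at B3LYP-D3(BJ)/def2-SVP in the gas phase, in electronic energy, between the separate, relaxed molecules of the two sides. Swapping the basis set alone brings a reaction energy of -32.3 kcal/mol at B3LYP-D3(BJ)/6-31G(d)//B3LYP-D3(BJ)/def2-SVP in the gas phase, in electronic energy, between the separate, relaxed molecules of the two sides. The change of functional on that basis set brings a reaction energy of -40.5 kcal/mol at M06-2X/6-31G(d)//B3LYP-D3(BJ)/def2-SVP in the gas phase, in electronic energy, between the separate, relaxed molecules of the two sides. The remaining level gives a reaction energy of -35.3 kcal/mol at M06-2X/6-311+G(d,p)//B3LYP-D3(BJ)/def2-SVP in the gas phase, in electronic energy, between the separate, relaxed molecules of the two sides.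

Back to the barrier, then, and to the second question, taking the levels in the same order. Going from B3LYP-D3(BJ)/def2-SVP to B3LYP-D3(BJ)/6-31G(d)//B3LYP-D3(BJ)/def2-SVP, in electronic energy in the gas phase, moves the barrier, counted from the separated molecules, by 0.1 kcal/mol: the two values count as about the same. Now the change of functional: going from B3LYP-D3(BJ)/def2-SVP to M06-2X/6-31G(d)//B3LYP-D3(BJ)/def2-SVP, in electronic energy in the gas phase, raises the barrier, counted from the separated molecules, by 2.9 kcal/mol. And for the remaining basis set, going from B3LYP-D3(BJ)/def2-SVP to M06-2X/6-311+G(d,p)//B3LYP-D3(BJ)/def2-SVP, in electronic energy in the gas phase, raises the barrier, counted from the separated molecules, by 4.6 kcal/mol.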